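`COC[C:2]([O:4][CH2:1][CH:8]=[CH2:7])=[S:6]>>COC[C:2](=[O:4])[S:6][CH2:7][CH:8]=[CH2:1]`

`CC(C)[C:2]([O:4][CH2:1][CH:8]=[CH2:7])=[S:6]>>CC(C)[C:2](=[O:4])[S:6][CH2:7][CH:8]=[CH2:1]`

The two reactions drawn here belong to one class: read from left to right, each is a [3,3] rearrangement of an O-allylic thiono compound to the S-allylic thiolo compound, drawn as one step.

Only the group on C2 differs between the two: the methoxymethyl member carries a methoxymethyl group there, the isopropyl member an isopropyl group. Everything else is the same in both reactants. C2 is double-bonded to S6 and single-bonded to O4, and O4 holds an allyl chain: C1 is the methylene carbon on oxygen, C8 the middle carbon, C7 the terminal alkene carbon. In both reactions S6-C7 forms and O4-C1 breaks. C2-O4 rises to a double bond, S6-C2 drops to a single bond, C1-C8 rises to a double bond, and C8-C7 drops to a single bond. The varied group sits on C2, which neither gains nor loses a bonded neighbour; C2 is next to O4, which loses C1, and to S6, which gains C7. Each product has C2 double-bonded to O4 and single-bonded to S6, and S6 holds the allyl chain through C7, with C1 now the terminal alkene carbon.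

A barrier means, for both members, the height above the reactant at its lowest located minimum; all barriers here come from one level, B3LYP-D3(BJ)/def2-SVP, in the gas phase; one set of geometries, from B3LYP-D3(BJ)/def2-SVP, serves both kinds of energy, and the harmonic frequencies come from there too; at 1.0 kcal/mol or less a gap counts as too close to call; 298.15 K and 1 atm, ideal gas, are the conditions of the free energies. The members are compared by their chair transition states, and the boat ones are left out.

In electronic energy the barrier is 28.8 kcal/mol for the methoxymethyl member and 30.1 kcal/mol for the isopropyl member; between the two lies a gap of 1.3 kcal/mol, the methoxymethyl member being the lower.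

In free energy the calculation gives 28.0 kcal/mol for the methoxymethyl member and 28.8 kcal/mol for the isopropyl member; the gap, 0.8 kcal/mol, is too close to call.

The change from electronic energy to free energy moves the methoxymethyl member's barrier by -0.8 kcal/mol and the isopropyl member's by -1.3 kcal/mol; the gap, the isopropyl member's barrier less the methoxymethyl member's, goes from +1.3 kcal/mol to +0.8 kcal/mol: a move of 0.5 kcal/mol.

For the 143 pairs counted in this class, which 121 reactions make up, a barrier's move has a median size of 0.8 kcal/mol, a gap's move one of 0.5 kcal/mol, and eight of ten gaps move by no more than 1.1 kcal/mol; among the 79 pairs with a called gap in electronic energy the order is the same in free energy for 61, the other way round for none and too close to call for 18; the count holds this pair too.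

For a further pair of this class, the gap in electronic energy stands for the gap in free energy, give or take 1.1 kcal/mol in eight cases of ten; a single barrier moves further, though by less than twice as much: 0.8 kcal/mol in the median against 0.5 kcal/mol; these numbers are on the change of the kind of energy alone, not on how true the harmonic treatment is.

With 0.5 kcal/mol, the move of this pair's gap lies within the 1.1 kcal/mol that eight of ten keep; the order of the two is called in electronic energy and too close to call in free energy.

How often such an estimate holds was counted on some computed cases of the class; for further cases it may hold less often.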